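Let us start with what the forecaster has in front of it: the structures, the bonds that change, the level, the medium and the question, and no number of any kind from the calculation. We write the step on the board as `Clc1ccc([C:2]#[N+:1][S-:6])cc1.CO[CH:9]=[CH2:3]>>CO[C@H:9]1[C:2](c2ccc(Cl)cc2)=[N:1][S:6][CH2:3]1`. The step drawn here, read from left to right, is a 1,3-dipolar cycloaddition of a nitrile sulfide to an alkene. Partner A is `[S-:6][N+:1]#[C:2]c1ccc(Cl)cc1`, which bears N1, C2 and S6, and partner B is `[CH2:3]=[CH:9]OC`, which bears C3 and C9.

Let us read the drawing slowly. In partner A, N1 stands between C2 and S6, and C2 carries the chlorophenyl ring. In partner B, C9 carries the methoxy group and C3 is the methylene end. The product is drawn with a five-membered ring. C2-C9 and S6-C3 form as new bonds. C9-C3 drops to a single bond, and C2-N1 drops to a double bond.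

The forecaster reasoned that the methoxy group on C9 would push electron density onto C3. It reasoned that the soft sulfur end of the dipole would pair with that nucleophilic carbon. It expected S6-C3 to stay the longer forming bond, given that a third-row atom would make long bonds. The forecaster reasoned that the chlorophenyl group on C2 would slightly lower the empty orbital of the dipole and would help the interaction with partner B. The forecaster judged the nitrile sulfide a fragile, high-energy dipole that would react strongly downhill, so the transition state should come early with both forming bonds still long. The forecaster guessed a value for the free-energy barrier above the complex of the two partners and a distance for each forming bond.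

Now we turn to the calculation and ask what the saddle point looks like. The path has a single stage, and the saddle point carries a single imaginary frequency of 405i cm-1. The optimised structure has C2-C9 at 2.19 Å at the transition state; the forecast of 2.30 Å for C2-C9 came out 0.11 Å too long, which counts as a hit. Over at sulfur, we read S6-C3 at 2.66 Å; the forecast of 2.45 Å for S6-C3 came out 0.21 Å too short. For scale, we look at the other end of the path, with C2-C9 at 1.54 Å at the product end of the path and S6-C3 at 1.84 Å.

We switch from lengths to bonding: charges are IAO charges and bond orders are Wiberg bond orders in the IAO basis, at B3LYP-D3(BJ)/def2-SVP. The new bonds appear with C2-C9 with a bond order of 0.32 at the transition state and S6-C3 with a bond order of 0.30. The two multiple bonds of the drawing stand at C2-N1 with a bond order of 2.07 and C9-C3 with a bond order of 1.54. Set against the whole journey, C2-C9 has made 34% of its change in bond order, and S6-C3 has made 31% of its change in bond order. On average the two forming bonds stand at 32% of their change in bond order, and the calculation has a synchronicity of 0.95 at the transition state. The blind forecast that the transition state would be early holds: the transition state is early. Now the motion across the saddle point: C2-C9 makes up 71% of the stretching of the two forming bonds in the imaginary mode, and S6-C3 makes up 29% of the stretching of the two forming bonds in the imaginary mode.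

Where do the electrons go? We write up the frontier orbitals, one partner at a time. Partner A has the HOMO of partner A at -5.8 eV at B3LYP-D3(BJ)/def2-SVP and the LUMO of partner A at -2.1 eV at B3LYP-D3(BJ)/def2-SVP. Partner B has the HOMO of partner B at -6.3 eV at B3LYP-D3(BJ)/def2-SVP and the LUMO of partner B at 0.9 eV at B3LYP-D3(BJ)/def2-SVP. Crossing the two pairs of orbitals, the gap from the HOMO of partner B to the LUMO of partner A at B3LYP-D3(BJ)/def2-SVP, 4.2 eV, is smaller than the gap from the HOMO of partner A to the LUMO of partner B at B3LYP-D3(BJ)/def2-SVP, 6.7 eV. Between the partners, partner A has taken up 0.03 e of charge at the transition state, and partner B has given up 0.03 e of charge at the transition state. On the sulfur atom we find S6 with a charge of -0.10 e at the reactant end of the path and S6 with a charge of 0.05 e at the transition state.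

Before any energy goes on the board, we fix the convention: energies are given in free energy (low modes after Grimme, 1 atm) at ωB97M-V/def2-TZVP//B3LYP-D3(BJ)/def2-SVP in the gas phase, unless something else is named, and a barrier is counted from the complex of the two partners. Reshaping the partners has its price, and the electronic distortion energy of partner B at B3LYP-D3(BJ)/def2-SVP in the gas phase, 7.7 kcal/mol, is smaller than that of partner A, 19.6 kcal/mol. Against that price stands an electronic interaction energy of -19.6 kcal/mol between the two distorted partners at the transition state at B3LYP-D3(BJ)/def2-SVP in the gas phase. The step as a whole comes to a -37.2 kcal/mol reaction energy in free energy (low modes after Grimme, 1 atm) between the minima at the two ends of the path at ωB97M-V/def2-TZVP//B3LYP-D3(BJ)/def2-SVP in the gas phase. The electronic climb is a barrier in electronic energy above the separated molecules at B3LYP-D3(BJ)/def2-SVP in the gas phase that comes to 7.8 kcal/mol. Finally, the climb we set out to find: the complex faces a barrier in free energy (low modes after Grimme, 1 atm) above the complex of the two partners at ωB97M-V/def2-TZVP//B3LYP-D3(BJ)/def2-SVP in the gas phase that comes to 20.6 kcal/mol. The blind forecast of 16.0 kcal/mol for the barrier in free energy (low modes after Grimme, 1 atm) above the complex of the two partners at ωB97M-V/def2-TZVP//B3LYP-D3(BJ)/def2-SVP in the gas phase came out 4.6 kcal/mol too low.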